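Reading off the drawing of `CC1(C)C[CH-:2][C:1](=[CH2:4])[N+:9]1(C)C>>CC(C)(C[CH:2]=[C:1]=[CH2:4])[N:9](C)C`, here is what sits at the reacting atoms: C1 carries the methylene end C4 through a double bond, N9 carries two methyl groups, and C2 carries one hydrogen. In this step a carbon-nitrogen bond breaks and a carbon-carbon single bond becomes a double bond; the steps of its class, steps that start from one molecule, taken from a public data set and computed anew, all share this pattern of bonds between the same elements. For the class it counts which bonds change and which of them share an atom, nothing else in the molecule; no member has more than 10 non-hydrogen atoms.

Note to self on the reactant, `[CH2:4]=[C:1]1[CH-:2]CC(C)(C)[N+:9]1(C)C`: it is a five-membered ring made of N9, C1, C2, a methylene carbon and a quaternary carbon. The quaternary carbon bears two methyl groups of its own and is bonded to N9 on one side and to the ring methylene on the other. The drawing puts a formal plus on N9 and a formal minus on C2, with C1 between them, and the molecule as a whole is neutral. N9 is an ammonium nitrogen with four carbon neighbours. C1 has three neighbours, N9, C2 and C4, and bears no hydrogen.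

The step opens the ring: N9-C1 breaks, and C2-C1 rises to a double bond. The product, `[CH2:4]=[C:1]=[CH:2]CC(C)(C)[N:9](C)C`, is an open chain with an allene end. New in it is C1 as a carbon with two double bonds, one to C2 and one to C4, and with no single bond at all. N9 is now a neutral tertiary amine nitrogen with three carbon neighbours, and C2 has lost its formal minus. The dimethylamino group hangs on the quaternary carbon, and the former ring methylene links that carbon to C2.

Counted from the minimum at the reactant end of the path: electronic energies, gas phase, geometries from B3LYP-D3(BJ)/def2-SVP throughout. This step's barrier is 1.4 kcal/mol at B3LYP/def2-SVP and 1.8 kcal/mol at B3LYP-D3(BJ)/def2-SVP: it moves by +0.4 kcal/mol. Over 87 steps of the class, computed alike, that change has a median of +0.2 kcal/mol; its middle eight tenths run from -0.1 kcal/mol to +0.5 kcal/mol: this step lies inside that span. In the median the class hardly moves, by +0.2 kcal/mol: what matters is the allowance; what carries over to a next step computed alike is the barrier at B3LYP/def2-SVP plus the class's median, with an allowance of 0.3 kcal/mol, as an estimate of the barrier at B3LYP-D3(BJ)/def2-SVP: in the class itself that held for eight of ten or more of the steps. Taken as it is, this step's barrier at B3LYP/def2-SVP misses the one at B3LYP-D3(BJ)/def2-SVP by 0.4 kcal/mol; the class's median added gives a sum of 1.6 kcal/mol, 0.2 kcal/mol away: within the allowance. This step is itself among the 87 steps counted.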